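`C([CH:6]=[CH2:5])Oc1[c:4]c(ccc1NC(c1ccc(-c2ccc(cc2)C(=O)Nc2c(cc(cc2)C(=O)OC)O)cc1)=O)C(=O)OC`

How much does it cost C4, the radical carbon on the ring, to reach the double bond of the side chain beside it?

The step as drawn: `C([CH:6]=[CH2:5])Oc1[c:4]c(ccc1NC(c1ccc(-c2ccc(cc2)C(=O)Nc2c(cc(cc2)C(=O)OC)O)cc1)=O)C(=O)OC>>c1c([c:4]2[C@H:6](COc2c(c1)NC(c1ccc(cc1)-c1ccc(C(Nc2ccc(C(=O)OC)cc2O)=O)cc1)=O)[CH2:5])C(=O)OC`

As drawn, the step is a five-membered ring closure by an aryl radical on an allyl group.

Look at the left side. C4 is the ring carbon with the open valence. It stands between the carbon carrying the methyl ester and the carbon carrying the allyl ether oxygen. That oxygen carries a methylene, which is joined to C6, and C6 is double-bonded to the terminal C5. The rest of the molecule, with its two amide links, its biphenyl core and its phenol ring, is drawn the same on both sides.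

One bond forms, C6-C4, and nothing is drawn as breaking. C5-C6 becomes a single bond, and C5 becomes a methylene radical outside the new ring. That ring holds C4, the oxygen-bearing ring carbon, the oxygen, the methylene and C6.

Two questions stand open. How close are C6 and C4 at the saddle, and how much of the double bond has gone there? The optimised structure shows C6-C4 at 2.34 Å in the transition structure and C5-C6 at 1.34 Å in the transition state. Compare C5-C6 at 1.32 Å at the start of the path, then C6-C4 at 1.53 Å at the product end of the path and C5-C6 at 1.49 Å at the path's end.

What does the closure cost? For the energies, barriers start from the reactant-side minimum, in gas-phase free energy (low modes treated after Grimme, 1 atm and 298 K). OrbMol v2 (a neural network potential) gave the structures and energies. In the calculation the closure faces a 3.4 kcal/mol barrier. And where does the step finish? It comes out with a reaction energy of -32.4 kcal/mol from the first minimum to the last. The path started from a single starting conformer. The potential imitates ωB97M-V in def2-TZVPD.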